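I start with what is drawn. `CC(C)(C)O[C:5]1=[CH:1][O:2][C@H:6]1C>>CC(C)(C)O/[C:5](=[CH:6]\C)[CH:1]=[O:2]`

The reactant's ring has four atoms, one of them oxygen. C5 carries the tert-butoxy group. C6 carries a methyl group and one hydrogen, and it is drawn as a stereocentre. C1 carries one hydrogen and sits between C5 and O2. The ring double bond runs from C1 to C5.

Now I compare the two sides. O2-C6 breaks. C1-C5 drops to a single bond. O2-C1 rises to a double bond, and C5-C6 rises to a double bond. So the ring is gone in the product. C1 and O2 end up as an aldehyde group, and C5 keeps its tert-butoxy group.

As drawn, from left to right, this step is a four-electron ring opening of a 2H-oxete.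

That settles the bonds, and I move on to the energy. How high is the saddle point between these two ends? Which number do I call the barrier? How far does that number move when I change the kind of energy? How far does it move when I change the level of theory?

I fix the convention before anything else: energies are given in electronic energy at ωB97M-V/def2-TZVP//B3LYP-D3(BJ)/def2-SVP in the gas phase, unless something else is named, and a barrier is counted from the reactant at its lowest located minimum. I begin with the bare figure. The step has a 27.6 kcal/mol barrier in electronic energy above the reactant at its lowest located minimum at ωB97M-V/def2-TZVP//B3LYP-D3(BJ)/def2-SVP in the gas phase.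

The step then shows a 25.8 kcal/mol barrier in electronic energy with zero-point energy above the reactant at its lowest located minimum at ωB97M-V/def2-TZVP//B3LYP-D3(BJ)/def2-SVP in the gas phase. Going from electronic energy to electronic energy with zero-point energy at B3LYP-D3(BJ)/def2-SVP in the gas phase lowers the barrier, counted from the reactant at its lowest located minimum, by 1.8 kcal/mol.

Next the calculation has a 25.8 kcal/mol barrier in enthalpy above the reactant at its lowest located minimum at ωB97M-V/def2-TZVP//B3LYP-D3(BJ)/def2-SVP in the gas phase. Going from electronic energy to enthalpy at B3LYP-D3(BJ)/def2-SVP in the gas phase lowers the barrier, counted from the reactant at its lowest located minimum, by 1.8 kcal/mol.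

I write down a 25.6 kcal/mol barrier in free energy (harmonic, 1 atm) above the reactant at its lowest located minimum at ωB97M-V/def2-TZVP//B3LYP-D3(BJ)/def2-SVP in the gas phase. Going from electronic energy to free energy (harmonic, 1 atm) at B3LYP-D3(BJ)/def2-SVP in the gas phase lowers the barrier, counted from the reactant at its lowest located minimum, by 2.0 kcal/mol.

I change the treatment of the low modes and get a 25.6 kcal/mol barrier in free energy (low modes after Grimme, 1 atm) above the reactant at its lowest located minimum at ωB97M-V/def2-TZVP//B3LYP-D3(BJ)/def2-SVP in the gas phase. Going from electronic energy to free energy (low modes after Grimme, 1 atm) at B3LYP-D3(BJ)/def2-SVP in the gas phase lowers the barrier, counted from the reactant at its lowest located minimum, by 2.0 kcal/mol.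

One switch is left. A standard state fixes the concentration at which each dissolved species is taken to stand when its free energy is counted. I change it and note a 25.6 kcal/mol barrier in free energy (harmonic, 1 M) above the reactant at its lowest located minimum at ωB97M-V/def2-TZVP//B3LYP-D3(BJ)/def2-SVP in the gas phase. Going from electronic energy to free energy (harmonic, 1 M) at B3LYP-D3(BJ)/def2-SVP in the gas phase lowers the barrier, counted from the reactant at its lowest located minimum, by 2.0 kcal/mol. With both changes made, I note a 25.6 kcal/mol barrier in free energy (low modes after Grimme, 1 M) above the reactant at its lowest located minimum at ωB97M-V/def2-TZVP//B3LYP-D3(BJ)/def2-SVP in the gas phase. Going from electronic energy to free energy (low modes after Grimme, 1 M) at B3LYP-D3(BJ)/def2-SVP in the gas phase lowers the barrier, counted from the reactant at its lowest located minimum, by 2.0 kcal/mol.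

That finishes the kinds of energy. What does the step give when I keep the geometries and change the method?

On the geometries optimised at B3LYP-D3(BJ)/def2-SVP, the saddle point's and those of the minima on both sides, the barrier in electronic energy above the reactant at its lowest located minimum in the gas phase comes to 24.2 kcal/mol at B3LYP-D3(BJ)/def2-SVP, 29.8 kcal/mol at M06-2X/6-311+G(d,p), 30.6 kcal/mol at M06-2X/6-31G(d), 29.0 kcal/mol at ωB97X-D/def2-SVP and 27.6 kcal/mol at ωB97M-V/def2-TZVP.

I take the shifts one at a time. Going from B3LYP-D3(BJ)/def2-SVP to M06-2X/6-311+G(d,p)//B3LYP-D3(BJ)/def2-SVP, in electronic energy in the gas phase, raises the barrier, counted from the reactant at its lowest located minimum, by 5.5 kcal/mol. Going from B3LYP-D3(BJ)/def2-SVP to M06-2X/6-31G(d)//B3LYP-D3(BJ)/def2-SVP, in electronic energy in the gas phase, raises the barrier, counted from the reactant at its lowest located minimum, by 6.4 kcal/mol. Going from B3LYP-D3(BJ)/def2-SVP to ωB97X-D/def2-SVP//B3LYP-D3(BJ)/def2-SVP, in electronic energy in the gas phase, raises the barrier, counted from the reactant at its lowest located minimum, by 4.8 kcal/mol.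

Where does the step lead?

The step has a reaction energy of -26.0 kcal/mol in electronic energy between the minima at the two ends of the path at ωB97M-V/def2-TZVP//B3LYP-D3(BJ)/def2-SVP in the gas phase.

The step shows a reaction energy of -29.5 kcal/mol in electronic energy between the minima at the two ends of the path at B3LYP-D3(BJ)/def2-SVP in the gas phase.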